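`[CH2:6]=[CH:2][CH:5]=[CH2:8].COc1ccccc1[CH:4]=[O:3]`

The aldehyde carbon C4 carries a hydrogen and an aryl ring, and that ring has a methoxy group on the position right next to the one bonded to C4. O3 sits on C4 as the carbonyl oxygen and carries nothing else. Across from them, C6 and C8 are the bare methylene ends of the diene `[CH2:6]=[CH:2][CH:5]=[CH2:8]`, with C2 and C5 as its two inner carbons. The other partner is the aldehyde `COc1ccccc1C=O`.

The full drawing, labels included: `[CH2:6]=[CH:2][CH:5]=[CH2:8].COc1ccccc1[CH:4]=[O:3]>>COc1ccccc1[C@H:4]1[CH2:6][CH:2]=[CH:5][CH2:8][O:3]1`. Two bonds form: C6-C4 joins a diene end to the aldehyde carbon, and C8-O3 closes the ring. Along the way C4-O3 drops to a single bond, C6-C2 and C5-C8 drop to single bonds, and C2-C5 rises to a double bond. The new ring has six atoms, one of them oxygen.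

Both paths make the same bonds, then. They go by the names exo and endo. As drawn, the exo path leads to `COc1ccccc1[C@H:4]1[CH2:6][CH:2]=[CH:5][CH2:8][O:3]1` and the endo path leads to `COc1ccccc1[C@@H:4]1[CH2:6][CH:2]=[CH:5][CH2:8][O:3]1`, but these two drawings are mirror images, and each path gives both enantiomers.

From these structures the forecaster reasoned that a plain aryl aldehyde would offer the endo arrangement no useful orbital contact. The forecaster pictured the twisted aryl ring and its methoxy group coming close to C2, C5 and their hydrogens in the endo arrangement. The exo arrangement should relieve that contact by leaving only the hydrogen on C4 near the diene. The forecaster thought that dispersion between the aryl ring and the diene would pull somewhat the other way and partly compensate. The forecaster expected that the exo path would have the lower barrier, and that a gap would remain between the two paths.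

Unless something else is named, barriers are counted from the separated molecules and given in electronic energy, in the gas phase, at ωB97M-V/def2-TZVP//B3LYP-D3(BJ)/def2-SVP. The ordering of the two paths comes first: the blind forecast that the exo path would have the lower barrier does not hold: the barrier in electronic energy above the separated molecules at ωB97M-V/def2-TZVP//B3LYP-D3(BJ)/def2-SVP in the gas phase on the exo path, 26.7 kcal/mol, is higher than that on the endo path, 24.8 kcal/mol. The blind forecast of 1.2 kcal/mol for the gap by which the exo path would lie below the other, both barriers taken in electronic energy above the separated molecules at ωB97M-V/def2-TZVP//B3LYP-D3(BJ)/def2-SVP in the gas phase, came out 3.1 kcal/mol too large.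

Now the plain verdict for my notes. In the calculation, the endo path is favoured over the exo path, of the paths computed. In numbers, the barrier in electronic energy above the separated molecules at ωB97M-V/def2-TZVP//B3LYP-D3(BJ)/def2-SVP in the gas phase of the endo path lies 1.9 kcal/mol below that of the exo path.

Next, the transition states themselves. Charges are IAO charges and bond orders are Wiberg bond orders in the IAO basis, at B3LYP-D3(BJ)/def2-SVP. Where on the path do they stand? The transition state is central in both paths. And how do the two forming bonds, C6-C4 and C8-O3, compare within each structure? At the exo transition state, C8-O3 and C6-C4 are about equally far along, and at the endo transition state, C6-C4 and C8-O3 are about equally far along. Setting the two saddle points side by side, the two paths are about the same in the mean share of their change in bond order that the two forming bonds have made, the charge on C6, the charge on C8, the charge on C4, the charge on O3 and the synchronicity, all at the transition state.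

Then the far end of each path, the two products drawn above. Here the reaction energy in electronic energy between the separate, relaxed molecules of the two sides at ωB97M-V/def2-TZVP//B3LYP-D3(BJ)/def2-SVP in the gas phase on the exo path, -24.9 kcal/mol, and that on the endo path, -24.9 kcal/mol, are about the same.

One last pair to keep beside the barriers from the top of these notes: the barrier in electronic energy above the separated molecules at B3LYP-D3(BJ)/def2-SVP in the gas phase on the exo path, 21.6 kcal/mol, is higher than that on the endo path, 20.0 kcal/mol.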